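Start with what the forecaster had in front of it: the drawn structures, the bonds that change, the level, the medium and the question, and no number from any calculation. You get the same view of the reaction as drawn: `[H]/N=[C:6](/[CH:4]=[C:2](\C)CC)[CH:7](C)C>>CC[C:2](C)([CH:4]=[C:6]=N)[CH:7](C)C`.

Read it with me. What moves? C7, the central carbon of the isopropyl group, is joined to C6 on the left and to C2 on the right. So C7-C6 breaks and C7-C2 forms. Between those two ends stands C4: C6-C4 rises to a double bond and C2-C4 drops to a single bond. C6 keeps its double bond to nitrogen, and C2 ends with four carbon neighbours.

How would you judge this with no computer at hand? The forecaster reasoned that a saturated carbon would have no lone pair or pi system to help it across. It argued that the shift would be disfavoured by orbital symmetry. It pictured the isopropyl fragment as weakly bound to both ends at once. The forecaster concluded that a forbidden alkyl shift with no donor or acceptor help would set the barrier.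

What about the saddle point itself? The forecaster thought the product would lie above the reactant, since conjugation would be lost and a quaternary carbon would be made. An uphill step should push the transition state toward the product side, so the forecaster expected a late one. Both partial bonds should be long there, and the breaking C7-C6 should stay a little shorter than the forming C7-C2.

Now to the calculation. What follows is electronic energy at ωB97M-V/def2-TZVP on geometries from B3LYP-D3(BJ)/def2-SVP in the gas phase wherever nothing else is named, with each barrier counted from the minimum at the reactant end of the path. The path has a single stage. For the whole step it gives a reaction energy of 10.4 kcal/mol in electronic energy between the minima at the two ends of the path at ωB97M-V/def2-TZVP//B3LYP-D3(BJ)/def2-SVP in the gas phase.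

How high is the climb? You get a barrier of 98.0 kcal/mol in electronic energy above the minimum at the reactant end of the path at ωB97M-V/def2-TZVP//B3LYP-D3(BJ)/def2-SVP in the gas phase. The blind forecast of 55.0 kcal/mol for the barrier in electronic energy above the minimum at the reactant end of the path at ωB97M-V/def2-TZVP//B3LYP-D3(BJ)/def2-SVP in the gas phase came out 43.0 kcal/mol too low.

Now the bond lengths. Take the forming bond, where the optimised structures have C7-C2 at 1.56 Å at the product end of the path and C7-C2 at 2.39 Å at the transition state. The forecast of 2.25 Å for C7-C2 came out 0.14 Å too short, which counts as a hit. For the breaking bond you get C7-C6 at 1.53 Å at the reactant end of the path and C7-C6 at 2.23 Å at the transition state. The forecast of 2.15 Å for C7-C6 came out 0.08 Å too short, which counts as a hit.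

What happens to the electrons on the way? For that question you need a measure: the bond orders are of Wiberg's kind, in the IAO basis and the charges are IAO charges, at B3LYP-D3(BJ)/def2-SVP. Look at the migrating carbon, which has C7 with a charge of -0.11 e at the reactant end of the path and C7 with a charge of -0.18 e at the transition state. Its new partner has C2 with a charge of 0.03 e at the reactant end of the path and C2 with a charge of 0.14 e at the transition state.

The two bonds at the migrating carbon show a bond order of 0.32 for C7-C2 and a bond order of 0.40 for C7-C6. Along the chain stand a bond order of 1.50 for C6-C4 and a bond order of 1.29 for C2-C4.

So how far have the bonds come? C7-C2 has made 33% of its change in bond order, and C7-C6 has made 59% of its change in bond order. The two forming and breaking bonds have made 46% of their change in bond order on average. The blind forecast that the transition state would be late does not hold: this is a central transition state.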